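`CC[C:4]1=[C:6](Cl)[C:1](=[O:2])[C:8](=[O:5])[O:7]1>>CC[C:4]([C:6](Cl)=[C:1]=[O:2])=[O:7].[C-:8]#[O+:5]`

`CC(=O)c1ccc([C:4]2=[C:6](Cl)[C:1](=[O:2])[C:8](=[O:5])[O:7]2)cc1>>CC(=O)c1ccc([C:4]([C:6](Cl)=[C:1]=[O:2])=[O:7])cc1.[C-:8]#[O+:5]`

Read from left to right, both reactions drawn here are of one class: each is a loss of carbon monoxide from a furan-2,3-dione to an alpha-oxoketene.

The single change between the two structures is the group on C4: an ethyl group in the ethyl member, and in the 4-acetylphenyl member a benzene ring joined to C4 that carries an acetyl group at the para position. Each reactant holds a five-membered ring of four carbon atoms and one oxygen atom. Within that ring, C4 and C6 share a double bond, and C6 carries chlorine. C1 and C8 are neighbouring carbonyl carbons, double-bonded to O2 and O5 respectively, and O7 links C8 back to C4. The same changes occur in both reactions. No new bond forms between atoms that start apart. Two bonds break, O7-C8 and C8-C1, and these release C8 from the ring. The C8-O5 bond rises to a triple bond, the O7-C4 bond rises to a double bond, the C6-C4 bond drops to a single bond, and the C1-C6 bond rises to a double bond. The varied group stands next to the breaking bonds: its carrier C4 gains and loses no bond, and it is bonded to O7, an end of the breaking O7-C8 bond. The products are carbon monoxide, made of C8 and O5, and an open-chain alpha-oxoketene. In that ketene, C4 is a ketone carbon bearing O7 and the varied group, C6 keeps its chlorine, and C1 is double-bonded to both C6 and O2.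

Either member's barrier starts from the reactant at its lowest located minimum; electronic energy and the level B3LYP-D3(BJ)/def2-SVP hold for every barrier here; both media are asked on one set of geometries, optimised in the gas phase; which barrier is the lower is said only for gaps over 1.0 kcal/mol. In the gas phase, the ethyl member has a barrier of 30.9 kcal/mol and the 4-acetylphenyl member one of 35.0 kcal/mol, a gap of 4.1 kcal/mol with the ethyl member as the lower. The ethyl member's barrier stands at 34.5 kcal/mol and the 4-acetylphenyl member's at 37.7 kcal/mol in a conductor-like polarizable continuum model of acetonitrile; the ethyl member's is the lower by 3.2 kcal/mol. Going from the gas phase to the conductor-like model of acetonitrile, the barrier of the ethyl member moves by +3.6 kcal/mol, that of the 4-acetylphenyl member by +2.7 kcal/mol; taken as the 4-acetylphenyl member's barrier less the ethyl member's, the gap is +4.1 kcal/mol in the gas phase and +3.2 kcal/mol in the conductor-like model of acetonitrile, a move of 0.9 kcal/mol. With 345 pairs of 238 reactions of this class counted, 3.0 kcal/mol is the median size of a barrier's move and 0.4 kcal/mol that of a gap's; eight of ten gaps move by 0.9 kcal/mol or less; among the 196 pairs with a called gap in the gas phase the order is the same in the conductor-like model of acetonitrile for 183, the other way round for none and too close to call for 13; this pair is among those counted. With a further pair of the class in view, what the gap is in the gas phase serves as the estimate in the conductor-like model of acetonitrile, and 0.9 kcal/mol is what eight of ten keep within; against a gap's 0.4 kcal/mol, a barrier's own median move is 3.0 kcal/mol: twice as much or more; how true the continuum model is lies outside these numbers. This pair's gap moves by 0.9 kcal/mol, within the 0.9 kcal/mol that eight of ten keep; and the order stands: the lower barrier is the ethyl member's in the gas phase and in the conductor-like model of acetonitrile.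

How often such an estimate holds was counted on some computed cases of the class; for further cases it may hold less often.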